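In `C[N+:3](=[CH2:7])[CH2-:6].C[C:4]#[C:9]C(F)F>>C[N:3]1[CH2:7][C:4](C)=[C:9](C(F)F)[CH2:6]1`, two bonds have to be made, C7-C4 and C6-C9, and no bond is broken as drawn. C7-N3 drops to a single bond. C4-C9 is the triple bond of the open chain and stands as a double bond in the ring of the product. That ring holds five atoms, N3, C7, C4, C9 and C6; a methyl group sits on C4, a difluoromethyl group on C9 and a methyl group on N3.

As drawn, from left to right, this step is a 1,3-dipolar cycloaddition of an azomethine ylide to an alkyne.

Where was the saddle point of this step found? It was optimised at B3LYP-D3(BJ)/def2-SVP in gas phase, as were the minima on both sides, and at the saddle point the reacting atoms form a ring of five atoms. Three other levels are single points on those structures. What does each of them do to the barrier of this one saddle point? How high is the barrier at each level? And what becomes of the reaction energy?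

What follows is electronic energy at B3LYP-D3(BJ)/def2-SVP in the gas phase, with each barrier counted from the complex of the two partners, wherever nothing else is named.

Of the three single points, take the nearest in name to the geometry's own level. From B3LYP-D3(BJ)/def2-SVP to B3LYP/6-31G(d)//B3LYP-D3(BJ)/def2-SVP the barrier, counted from the complex of the two partners, moves by 0.8 kcal/mol: the two values count as about the same; both barriers are in electronic energy in the gas phase. Another functional on that same basis set comes next, and from B3LYP-D3(BJ)/def2-SVP to M06-2X/6-31G(d)//B3LYP-D3(BJ)/def2-SVP the barrier, counted from the complex of the two partners, moves by 0.1 kcal/mol: the two values count as about the same; both barriers are in electronic energy in the gas phase. The third single point has a functional and a basis set of its own, and from B3LYP-D3(BJ)/def2-SVP to ωB97M-V/def2-TZVP//B3LYP-D3(BJ)/def2-SVP the barrier, counted from the complex of the two partners, moves by 0.5 kcal/mol: the two values count as about the same; both barriers are in electronic energy in the gas phase.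

Now the barriers themselves, level by level, in the same order. One set of structures, the saddle point and the minima on both sides as optimised at B3LYP-D3(BJ)/def2-SVP, gives a barrier in electronic energy above the complex of the two partners in the gas phase of 2.6 kcal/mol at B3LYP-D3(BJ)/def2-SVP, 3.4 kcal/mol at B3LYP/6-31G(d), 2.7 kcal/mol at M06-2X/6-31G(d) and 3.1 kcal/mol at ωB97M-V/def2-TZVP.

What energy lies between the two ends of the path, with the ring `CC1=C(C(F)F)CN(C)C1` at one of them? The geometry's own level assigns the step a -79.6 kcal/mol reaction energy at B3LYP-D3(BJ)/def2-SVP in the gas phase, in electronic energy, between the minima at the two ends of the path. For the first single point, the step has a -81.4 kcal/mol reaction energy at B3LYP/6-31G(d)//B3LYP-D3(BJ)/def2-SVP in the gas phase, in electronic energy, between the minima at the two ends of the path. The second single point gives it a -86.3 kcal/mol reaction energy at M06-2X/6-31G(d)//B3LYP-D3(BJ)/def2-SVP in the gas phase, in electronic energy, between the minima at the two ends of the path. The third gives it a -83.2 kcal/mol reaction energy at ωB97M-V/def2-TZVP//B3LYP-D3(BJ)/def2-SVP in the gas phase, in electronic energy, between the minima at the two ends of the path.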